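The reactant end of the path is one open-chain molecule, and the step as drawn runs `CO/[CH:6]=[CH:9]/[CH2:1][O:7][C:5](SC)=[S:2]>>CO[C@@H:6]([CH:9]=[CH2:1])[S:2][C:5](SC)=[O:7]`. The step drawn here, read from left to right, is a [3,3] rearrangement of an O-allylic thiono compound to the S-allylic thiolo compound, drawn as one step. In `CO/[CH:6]=[CH:9]/[CH2:1][O:7][C:5](SC)=[S:2]`, O7 links C5 to the allylic methylene carbon C1. C5 carries a methylthio group and a double bond to S2. C1 is attached to C9, and C9 is doubly bonded to C6, which bears a methoxy group. Across the arrow, S2-C6 forms and O7-C1 breaks. C5-O7 rises to a double bond and S2-C5 drops to a single bond, and in the carbon chain C1-C9 rises to a double bond and C9-C6 drops to a single bond. In `CO[C@@H:6]([CH:9]=[CH2:1])[S:2][C:5](SC)=[O:7]`, C6 bears the methoxy group, S2 and a vinyl group built from C9 and C1, and C5 carries a double bond to O7, a single bond to S2 and the methylthio group. The chain of C1, C9 and C6 is bound to O7 through C1 on the left of the arrow and to S2 through C6 on the right.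

The account of the path needs a convention for its numbers. Unless something else is named, an energy here is an electronic energy at B3LYP-D3(BJ)/def2-SVP in the gas phase and a barrier is counted from the minimum at the reactant end of the path. The bond orders are of Wiberg's kind, in the IAO basis. The bonds to look at along the path are O7-C1 and S2-C6. 24% into the stretch of the path in which the bonds change, the electronic energy at B3LYP-D3(BJ)/def2-SVP in the gas phase stands at 17.6 kcal/mol above the minimum at the reactant end of the path; S2-C6 is 2.85 Å long (bond order 0.12), O7-C1 is 1.91 Å long (0.43).

How high is the barrier of this step? The calculation gives a barrier of 18.2 kcal/mol above the minimum at the reactant end of the path, in electronic energy at B3LYP-D3(BJ)/def2-SVP in the gas phase. Beside it stands a barrier of 23.1 kcal/mol above the minimum at the reactant end of the path, in electronic energy at ωB97M-V/def2-TZVP//B3LYP-D3(BJ)/def2-SVP in the gas phase. Where does the transition state lie on the path? The transition state lies at 33% of the stretch of the path in which the bonds change. Is that position early, central or late? Early or late is judged here by the bond orders: on average the two forming and breaking bonds have come 44% of their way at the transition state (early under 40%, late over 60%), which makes it central; the place on the way, in per cent of the stretch, is a second measure. The reacting atoms at the transition state form a ring of six atoms, and its shape is a boat. The path runs in one stage.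

Do S2-C6 and O7-C1 change together, or one after the other? Along the path S2-C6 lags behind O7-C1. O7-C1 reaches half of its change at 24% of the stretch of the path in which the bonds change, and S2-C6 reaches half of its change at 62% of that stretch.

The atoms to look at next are S2 and C6. 98% into the stretch of the path in which the bonds change, the electronic energy at B3LYP-D3(BJ)/def2-SVP in the gas phase stands at 7.7 kcal/mol above the minimum at the reactant end of the path; S2-C6 is 2.03 Å long (bond order 0.79), O7-C1 is 2.71 Å long (0.01). From the point at 98% of that stretch the energy has 11.1 kcal/mol yet to fall to the minimum at the product end of the path. The step comes out with a -3.4 kcal/mol reaction energy between the minima at the two ends of the path, in electronic energy at B3LYP-D3(BJ)/def2-SVP in the gas phase.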